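I start with what is drawn. In `COC(=O)[C:6](C#N)=[N+:4]=[N-:3]` the carbon C6 carries an ester group and a cyano group, and it is joined to N4, which is joined to the terminal N3. In `CO[C:1]#[CH:8]` the carbon C1 carries a methoxy group and C8 carries a hydrogen. C6-C8 forms and N3-C1 forms. The product `COC(=O)[C@@:6]1(C#N)[N:4]=[N:3][C:1](OC)=[CH:8]1` is a ring of five atoms.

What would one say without a computer? The forecaster reasoned that the ester group and the cyano group pull charge out of the dipole, and so mistook C6 for its electrophilic end, which in such a diazo compound is the terminal nitrogen. It reasoned that the methoxy group pushes density onto C8 and makes C8 the nucleophilic end of the alkyne. On that view of C6 the pairing seemed matched, and was expected to make the climb easier than for an unactivated pair. For the reaction energy the forecaster argued that pi bonds are traded for two sigma bonds, so the release should be large.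

Now I need numbers, and first a convention: barriers are counted from the separated molecules; unless something else is named they are given in electronic energy, in the gas phase, at ωB97M-V/def2-TZVP//B3LYP-D3(BJ)/def2-SVP. For the saddle point I get a barrier in electronic energy above the separated molecules at ωB97M-V/def2-TZVP//B3LYP-D3(BJ)/def2-SVP in the gas phase that comes to 21.0 kcal/mol. On the climb, the blind forecast of 13.0 kcal/mol for the barrier in electronic energy above the separated molecules at ωB97M-V/def2-TZVP//B3LYP-D3(BJ)/def2-SVP in the gas phase lies 8.0 kcal/mol under the calculated value. The other side of the step has a reaction energy in electronic energy between the separate, relaxed molecules of the two sides at ωB97M-V/def2-TZVP//B3LYP-D3(BJ)/def2-SVP in the gas phase that comes to -52.6 kcal/mol. The blind forecast of -48.0 kcal/mol for the reaction energy in electronic energy between the separate, relaxed molecules of the two sides at ωB97M-V/def2-TZVP//B3LYP-D3(BJ)/def2-SVP in the gas phase lies 4.6 kcal/mol over the calculated value.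

Next I change the kind of energy. With the vibrations at rest included, going from electronic energy to electronic energy with zero-point energy at B3LYP-D3(BJ)/def2-SVP in the gas phase moves the barrier, counted from the separated molecules, by 0.6 kcal/mol, which counts as about the same. One kind further, going from electronic energy to enthalpy at B3LYP-D3(BJ)/def2-SVP in the gas phase moves the barrier, counted from the separated molecules, by 0.2 kcal/mol, which counts as about the same. Then the thermal terms enter, and going from electronic energy to free energy (harmonic, 1 atm) at B3LYP-D3(BJ)/def2-SVP in the gas phase raises the barrier, counted from the separated molecules, by 12.7 kcal/mol. A standard state fixes the concentration or pressure at which every species is counted, and for dissolved species the usual choice is one mole per litre. With that choice I find a barrier in free energy (harmonic, 1 M) above the separated molecules at ωB97M-V/def2-TZVP//B3LYP-D3(BJ)/def2-SVP in the gas phase that comes to 31.8 kcal/mol.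

I move on to the starting point. The two partners form a complex, and from there the same saddle point has a barrier in electronic energy above the complex of the two partners at ωB97M-V/def2-TZVP//B3LYP-D3(BJ)/def2-SVP in the gas phase that comes to 24.8 kcal/mol.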